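Notes on one step, labels kept, drawn left to right: `FC(F)[CH2:8][OH:3].C/[N:7]=[CH:1]/c1cccnc1>>FC(F)[CH:8]=[O:3].C[NH:7][CH2:1]c1cccnc1`.

At first sight the forecaster reasoned that H8 should go as a hydride from C8 to C1 while H3 should go as a proton from O3 to N7, both in one event. The forecaster reasoned that this should be costly because the hydride would have to leave a carbon not yet part of a carbonyl and reach a carbon whose nitrogen would not yet be protonated. The forecaster expected the difluoromethyl group beside C8 to withdraw electrons. It reasoned that the hydride would then be a poorer donor and that the forming carbonyl would be less stable. That should raise the barrier and delay the hydride's move, so the forming H8-C1 bond should be fairly short at the transition state. The same group should make the hydroxyl proton more acidic, so H3 should already be close to N7 at the transition state. The pyridine ring on C1 should help that carbon accept the hydride, but it should also make N7 slightly less basic. The forecaster concluded that the difluoromethyl group would push both transfers toward completion, and it inferred that the transition state would be late.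

Now back to what the drawing alone gives. As drawn, from left to right, this step is an uncatalysed transfer of two hydrogens from an alcohol to an imine. Partner A is `[OH:3][CH2:8]C(F)F`, which bears O3, H8, H3 and C8, and partner B is `C/[N:7]=[CH:1]/c1cccnc1`, which bears C1 and N7. C8 bears the difluoromethyl group and the hydroxyl group. C1 bears the pyridine ring and is double-bonded to N7, which bears the methyl group. H8-C1 and H3-N7 form, while H8-C8 and O3-H3 break. C8-O3 rises to a double bond, and C1-N7 drops to a single bond.

What do the frontier orbitals of the two molecules look like? The HOMO of partner A at -7.9 eV at B3LYP-D3(BJ)/def2-SVP faces the LUMO of partner B at -1.6 eV at B3LYP-D3(BJ)/def2-SVP. The HOMO of partner B at -7.0 eV at B3LYP-D3(BJ)/def2-SVP faces the LUMO of partner A at 1.4 eV at B3LYP-D3(BJ)/def2-SVP. The gap from the HOMO of partner A to the LUMO of partner B at B3LYP-D3(BJ)/def2-SVP, 6.3 eV, is smaller than the gap from the HOMO of partner B to the LUMO of partner A at B3LYP-D3(BJ)/def2-SVP, 8.4 eV.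

Now the height of the step. Unless something else is named, barriers are counted from the separated molecules and given in enthalpy, in the gas phase, at B3LYP-D3(BJ)/def2-TZVP//B3LYP-D3(BJ)/def2-SVP. For the whole step the calculation gives a reaction energy of 7.7 kcal/mol in enthalpy between the separate, relaxed molecules of the two sides at B3LYP-D3(BJ)/def2-TZVP//B3LYP-D3(BJ)/def2-SVP in the gas phase. In the computed profile the climb to the transition state comes out as a 22.8 kcal/mol barrier in enthalpy above the separated molecules at B3LYP-D3(BJ)/def2-TZVP//B3LYP-D3(BJ)/def2-SVP in the gas phase. The blind forecast of 36.0 kcal/mol for the barrier in enthalpy above the separated molecules at B3LYP-D3(BJ)/def2-TZVP//B3LYP-D3(BJ)/def2-SVP in the gas phase turned out 13.2 kcal/mol too high.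

Next the route and the geometry. The path runs in one stage. Take H8. The path opens with H8-C8 measuring 1.11 Å at the reactant end of the path and closes with H8-C1 measuring 1.11 Å at the product end of the path. The optimised transition state has H8-C8 measuring 1.29 Å at the transition state and H8-C1 measuring 1.51 Å. The forecast of 1.38 Å for H8-C1 turned out 0.13 Å too short.

H3 next. Here the path opens with O3-H3 measuring 0.99 Å at the reactant end of the path and closes with H3-N7 measuring 1.02 Å at the product end of the path. The same optimised structure has O3-H3 measuring 1.60 Å at the transition state and H3-N7 measuring 1.06 Å. The forecast of 1.18 Å for H3-N7 turned out 0.12 Å too long.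

Where does the charge sit? Charges are IAO charges and bond orders are Wiberg bond orders in the IAO basis, at B3LYP-D3(BJ)/def2-SVP. Atom by atom, the calculation has C8 with a charge of -0.06 e at the reactant end of the path and then C8 with a charge of 0.06 e at the transition state. The same pair of points for H8 has H8 with a charge of 0.12 e at the reactant end of the path and then H8 with a charge of 0.07 e at the transition state. Between the molecules, partner A has taken up 0.08 e of charge at the transition state, and partner B has given up 0.08 e of charge at the transition state.

How far have the bonds come? Here the bond order of H3-N7 at the transition state, 0.74, is larger than that of H8-C1, 0.34, and the bond order of H8-C8 at the transition state, 0.55, is larger than that of O3-H3, 0.15. The two bonds between heavy atoms show C8-O3 with a bond order of 1.37 at the transition state and C1-N7 with a bond order of 1.35. For the bonds at H8, H8-C1 stands at 37% of its change in bond order, and H8-C8 stands at 41% of its change in bond order. For the bonds at H3, H3-N7 stands at 79% of its change in bond order, and O3-H3 stands at 81% of its change in bond order. Along the path H8-C1 lags behind H3-N7, and along the path H8-C8 lags behind O3-H3. On average the four forming and breaking bonds stand at 60% of their change in bond order at the transition state. The blind forecast that the transition state would be late does not hold: the transition state is central.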